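`Br[c:10]1[n:8][n:9][cH:4][n:6][n:11]1.C[C:1]#[CH:7]>>C[C:1]1=[CH:7][C@:10]2(Br)[N:8]=[N:9][C@H:4]1[N:6]=[N:11]2`

`CC[c:10]1[n:8][n:9][cH:4][n:6][n:11]1.C[C:1]#[CH:7]>>CC[C@:10]12[N:8]=[N:9][C@H:4]([N:6]=[N:11]1)[C:1](C)=[CH:7]2`

The two reactions drawn here belong to one class: read from left to right, each is a Diels-Alder reaction of an azine with an alkyne.

The bromo member and the ethyl member share their alkyne, propyne, and their ring type, a tetrazine: a six-membered ring of four nitrogen atoms and two carbon atoms. In the labelled ring the atoms run C10, N8, N9, C4, N6, N11, and C4 carries hydrogen. In propyne, C1 carries the methyl group and C7 the terminal hydrogen. The same two bonds form in both reactions: C10-C7 and C4-C1. The drawing shows no bond that breaks; the ring atoms stay linked in their sequence while the bonding within the ring is redrawn. C10-N8, C10-N11, N9-C4 and N6-C4 each drop to a single bond, N8-N9 and N11-N6 each rise to a double bond, and the triple bond C7-C1 becomes a double bond. The one group changed stands on C10, an atom that gains a bond: a bromine atom in the bromo member, an ethyl group in the ethyl member. Each product is bicyclic, with C10 and C4 as bridgeheads linked by three bridges, N8-N9, N11-N6 and C7-C1, and the changed group remains on C10.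

The barriers are given at B3LYP-D3(BJ)/def2-SVP, in the gas phase, all of them; each structure is optimised at B3LYP-D3(BJ)/def2-SVP, and the harmonic frequencies are computed on it at the same level; two barriers that lie 1.0 kcal/mol or less apart count as too close to call; either member's barrier starts from the separated molecules; for the free energies every molecule counts as an ideal gas at 1 atm and 298.15 K; the free energy, unlike the electronic energy, counts that two separate molecules give up free motion to reach one saddle point.

In electronic energy one finds a barrier of 13.5 kcal/mol for the bromo member and of 13.6 kcal/mol for the ethyl member: the two lie 0.1 kcal/mol apart, too close to call.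

In free energy the calculation gives 26.3 kcal/mol for the bromo member and 27.9 kcal/mol for the ethyl member: the two lie 1.6 kcal/mol apart, and the bromo member has the lower barrier.

The change from electronic energy to free energy moves the bromo member's barrier by +12.8 kcal/mol and the ethyl member's by +14.3 kcal/mol; the gap, the ethyl member's barrier less the bromo member's, goes from +0.1 kcal/mol to +1.6 kcal/mol: a move of 1.5 kcal/mol.

Over 50 counted pairs, made of 50 reactions of this class, the sizes of the moves have these medians: 13.6 kcal/mol for a barrier, 1.3 kcal/mol for a gap; for eight of ten gaps the move is 1.7 kcal/mol or less; the order that is called in electronic energy, in 22 pairs, stands in free energy in 13, is turned round in none and is too close to call in 9; this pair is among those counted.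

With a further pair of the class in view, take the gap in electronic energy as the estimate of the gap in free energy, usually to within 1.7 kcal/mol; against a gap's 1.3 kcal/mol, a barrier's own median move is 13.6 kcal/mol: twice as much or more; what is counted is what the change of the kind of energy does to a pair's gap, not the error of the harmonic treatment.

The gap of this pair moves by 1.5 kcal/mol, which lies within the 1.7 kcal/mol that covers eight cases of ten; and an order that cannot be called in electronic energy is called in free energy: the lower barrier is the bromo member's.

How often such an estimate holds was counted on some computed cases of the class; for further cases it may hold less often.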